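In `c1cc([NH:4][CH3:1])n[nH]1>>c1cc([NH2+:4][CH2-:1])n[nH]1`, N4-H1 forms and C1-H1 breaks. A hydrogen-nitrogen bond forms and a carbon-hydrogen bond breaks: this step and the other members of its class, steps that start from one molecule, taken from two public data sets and computed anew, share this pattern of bonds. The sorting looks at the changing bonds and at which of them share an atom, at nothing beyond in the molecule; the members hold up to 9 non-hydrogen atoms. The reactant is a pyrazole carrying a methylamino group: a five-membered ring of three carbons and two adjacent nitrogens, one of these nitrogens bearing a hydrogen and the other bearing none. The ring carbon that holds the substituent is bonded to that bare ring nitrogen and to a ring carbon bearing a hydrogen. N4 is the nitrogen of the substituent, a neutral secondary amine nitrogen with three neighbours: the ring carbon, C1 and a hydrogen of its own. C1 is the methyl carbon, bonded to N4 and to three hydrogens, and H1 is one of those three. H1 passes from C1 to N4, the atom directly bonded to it. New in the product is the N4-H1 bond: N4 now bears two hydrogens beside C1 and the ring carbon, with a formal positive charge, and C1 bears two hydrogens, with a formal negative charge. The two formal charges stand on directly bonded atoms. On geometries from B3LYP-D3(BJ)/def2-SVP throughout: electronic energies in the gas phase, with barriers from the minimum at the reactant end of the path. This step's barrier is 87.4 kcal/mol at B3LYP/def2-SVP and 87.0 kcal/mol at B3LYP-D3(BJ)/def2-SVP: it moves by -0.4 kcal/mol. The 223 steps of its class computed alike show -0.2 kcal/mol in the median for that change, eight of ten between -0.6 kcal/mol and +0.2 kcal/mol: this step lies inside that span. The class's median move is small, -0.2 kcal/mol, so it is the allowance that counts; the barrier at B3LYP-D3(BJ)/def2-SVP of a next step computed alike is estimated by its barrier at B3LYP/def2-SVP with the class's median added, give or take 0.4 kcal/mol: in the class itself that held for eight of ten or more of the steps. If nothing is added, this step's barrier at B3LYP/def2-SVP is 0.4 kcal/mol off the one at B3LYP-D3(BJ)/def2-SVP; once the median is added the distance is 0.2 kcal/mol (the sum: 87.2 kcal/mol): within the allowance. This step is one of the 223 steps counted.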